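`C/[N+:9]([CH2-:4])=[CH:5]/[C:7](C)=O.C[Se][CH:2]=[CH2:1]>>C[Se][C@H:2]1[C@@H:5]([C:7](C)=O)[N:9](C)[CH2:4][CH2:1]1`

`C/[N+:9]([CH2-:4])=[CH:5]/[C:7](C)=O.FC(F)(F)[CH:2]=[CH2:1]>>C[N:9]1[CH2:4][CH2:1][C@@H:2](C(F)(F)F)[C@H:5]1[C:7](C)=O`

Each of the two reactions drawn here, read from left to right, is a 1,3-dipolar cycloaddition of an azomethine ylide to an alkene.

One group separates the two structures: the methylseleno member has a methylseleno group on C2 of the alkene, and the trifluoromethyl member has a trifluoromethyl group at that position. The azomethine ylide is the same in both. Its nitrogen N9 carries a formal positive charge and a methyl group; N9 is bonded to C4, a methylene end with a formal negative charge, and doubly bonded to C5. C5 holds one hydrogen and an acetyl group, attached through its carbonyl carbon C7. In each alkene, C1 is the terminal methylene carbon, and C2 bears the varied group and one hydrogen. In both reactions two bonds form, C5-C2 and C4-C1, and C2-C1 and N9-C5 drop to single bonds; no bond breaks. The varied group sits directly on a reacting atom: C2 is one end of the new bond C5-C2. Each product contains a saturated five-membered ring with one nitrogen atom. Around that ring lie N9, C4, C1, C2 and C5, with the methyl group on N9, the acetyl group on C5 and the varied group on C2.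

Two barriers that lie 1.0 kcal/mol or less apart count as too close to call; the kind of energy and the medium stay the same throughout: electronic energy, in the gas phase; the energies at both levels rest on the geometries optimised at B3LYP-D3(BJ)/def2-SVP; for either member a barrier is the height above the separated molecules. Each member's transition state is the exo one; the endo paths are not compared here.

The methylseleno member comes to a barrier of 4.9 kcal/mol at M06-2X/def2-TZVP, the trifluoromethyl member to one of 3.6 kcal/mol; the gap is 1.3 kcal/mol, and the lower barrier is the trifluoromethyl member's.

At ωB97M-V/def2-TZVP one finds a barrier of 5.4 kcal/mol for the methylseleno member and of 3.7 kcal/mol for the trifluoromethyl member; the trifluoromethyl member's is the lower by 1.7 kcal/mol.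

Going from M06-2X/def2-TZVP to ωB97M-V/def2-TZVP, the barrier of the methylseleno member moves by +0.5 kcal/mol, that of the trifluoromethyl member by +0.1 kcal/mol; the gap, the trifluoromethyl member's barrier less the methylseleno member's, goes from -1.3 kcal/mol to -1.7 kcal/mol: a move of 0.4 kcal/mol.

Over 93 counted pairs, made of 110 reactions of this class, barriers move by 0.2 kcal/mol in the median, gaps by 0.2 kcal/mol, each taken without its sign; in eight of ten pairs the gap moves by 0.4 kcal/mol at most; the order that is called at M06-2X/def2-TZVP, in 60 pairs, stands at ωB97M-V/def2-TZVP in 56, is turned round in none and is too close to call in 4; the count holds this pair too.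

Turning to a further pair of the class, the estimate of the gap at ωB97M-V/def2-TZVP is the gap at M06-2X/def2-TZVP, to within 0.4 kcal/mol in eight cases of ten; a single barrier moves no further here than a gap: 0.2 kcal/mol in the median against 0.2 kcal/mol; these numbers are on the change of level alone, not on how true either level is.

The gap of this pair moves by 0.4 kcal/mol, which lies within the 0.4 kcal/mol of eight in ten; the trifluoromethyl member has the lower barrier at M06-2X/def2-TZVP and at ωB97M-V/def2-TZVP alike: the order holds.

How often such an estimate holds was counted on some computed cases of the class; for further cases it may hold less often.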